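`CC[S+:1]([CH2:3][CH3:8])[CH-:5]c1cccc(C#N)c1`

Start with the sulfur atom S1. It carries a formal positive charge and three carbon groups. One is an ethyl group that takes no part in the change. The second is also an ethyl group, with its methylene carbon C3 on sulfur and its methyl carbon C8 at the far end. The third is C5, which holds a formal negative charge, one hydrogen and a benzene ring, and that ring has a cyano group in the meta position. Now look at C8: among its hydrogens is H8, the atom to watch.

Written out with labels, the step runs `CC[S+:1]([CH2:3][CH3:8])[CH-:5]c1cccc(C#N)c1>>[CH2:8]=[CH2:3].CC[S:1][CH2:5]c1cccc(C#N)c1`. Put the two sides next to each other and you can read off what must change. H8 moves from C8 to C5: the H8-C5 bond forms and the H8-C8 bond breaks. The C3-S1 bond breaks as well. C8-C3 rises to a double bond, and that gives you the alkene `C=C`. What stays behind is the sulfide `CCSCc1cccc(C#N)c1`, and both formal charges are gone. That makes one bond formed and two broken.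

The step drawn here, read from left to right, is an alpha',beta elimination of a free sulfonium ylide over five centres, the ylide carbon taking the beta hydrogen, giving an alkene and a sulfide.

What can you ask of the calculation? How high does the saddle point stand, and what energy lies between the two sides? A barrier is always a barrier at some level, so how far does the number differ from level to level? The saddle point and the minima on both sides were optimised at B3LYP-D3(BJ)/def2-SVP, and each other level you meet here is a single point on those geometries.

Unless the sentence names something else, read every energy as electronic energy at B3LYP-D3(BJ)/def2-SVP in the gas phase and every barrier as measured from the reactant at its lowest located minimum. Begin at the geometry's own level, where the calculation has a barrier of 15.0 kcal/mol in electronic energy above the reactant at its lowest located minimum at B3LYP-D3(BJ)/def2-SVP in the gas phase. For the two ends of the step, it has a reaction energy of -17.6 kcal/mol in electronic energy between the separate, relaxed molecules of the two sides at B3LYP-D3(BJ)/def2-SVP in the gas phase.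

Which level comes next? Take PBE0-D3(BJ)/def2-SVP, whose name carries the same basis set and another functional. Here the saddle point stands at a barrier of 17.4 kcal/mol in electronic energy above the reactant at its lowest located minimum at PBE0-D3(BJ)/def2-SVP//B3LYP-D3(BJ)/def2-SVP in the gas phase. The two ends of the step come out with a reaction energy of -12.3 kcal/mol in electronic energy between the separate, relaxed molecules of the two sides at PBE0-D3(BJ)/def2-SVP//B3LYP-D3(BJ)/def2-SVP in the gas phase. Set against B3LYP-D3(BJ)/def2-SVP, PBE0-D3(BJ)/def2-SVP//B3LYP-D3(BJ)/def2-SVP raises the barrier, counted from the reactant at its lowest located minimum, by 2.4 kcal/mol; both barriers are in electronic energy in the gas phase.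

Now turn to M06-2X/6-31G(d), where both functional and basis set are new. This single point yields a barrier of 20.0 kcal/mol in electronic energy above the reactant at its lowest located minimum at M06-2X/6-31G(d)//B3LYP-D3(BJ)/def2-SVP in the gas phase. For the two ends, you get a reaction energy of -20.8 kcal/mol in electronic energy between the separate, relaxed molecules of the two sides at M06-2X/6-31G(d)//B3LYP-D3(BJ)/def2-SVP in the gas phase. Set against B3LYP-D3(BJ)/def2-SVP, M06-2X/6-31G(d)//B3LYP-D3(BJ)/def2-SVP raises the barrier, counted from the reactant at its lowest located minimum, by 5.0 kcal/mol; both barriers are in electronic energy in the gas phase.

And the remaining level? Its name shares its functional with the previous level and carries another basis set. The saddle point now gives a barrier of 19.8 kcal/mol in electronic energy above the reactant at its lowest located minimum at M06-2X/6-311+G(d,p)//B3LYP-D3(BJ)/def2-SVP in the gas phase. The two ends give a reaction energy of -21.7 kcal/mol in electronic energy between the separate, relaxed molecules of the two sides at M06-2X/6-311+G(d,p)//B3LYP-D3(BJ)/def2-SVP in the gas phase. Set against B3LYP-D3(BJ)/def2-SVP, M06-2X/6-311+G(d,p)//B3LYP-D3(BJ)/def2-SVP raises the barrier, counted from the reactant at its lowest located minimum, by 4.8 kcal/mol; both barriers are in electronic energy in the gas phase.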